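Look at what sits on the reacting atoms in this reaction: `C/[N+:1]([CH2-:2])=[CH:7]/[C:9](C)=O.C[Se][CH:8]=[CH2:4]>>C[Se][C@@H:8]1[C@@H:7]([C:9](C)=O)[N:1](C)[CH2:2][CH2:4]1`. The first molecule on the left, `[CH2-:2]/[N+:1](C)=[CH:7]\[C:9](C)=O`, has a chain of three reacting centres, C2, N1 and C7. C2 is a methylene end with a formal minus charge. N1 bears a methyl group and a formal plus charge. C7 bears one hydrogen and an acetyl group, attached through its carbonyl carbon C9. And the second molecule? That is `[CH2:4]=[CH:8][Se]C`, methyl vinyl selenide. Its C8 bears one hydrogen and a methylselanyl group, attached through selenium, and its C4 is a terminal methylene end. A double bond joins C8 and C4. So each partner has one reacting carbon with a substituent and one methylene end.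

The step drawn here, read from left to right, is a 1,3-dipolar cycloaddition of an azomethine ylide to an alkene.

Which bonds must form? You can read two off the labels: C7-C8 and C2-C4. Take care with the pairing: the carbon with the acetyl group meets the carbon with the selenium group, and the methylene end C2 meets the methylene end C4. C8-C4 and N1-C7 each drop to a single bond in the same step.

What do you get on the right? The product, `C[Se][C@H:8]1[CH2:4][CH2:2][N:1](C)[C@@H:7]1[C:9](C)=O`, is a saturated ring of five atoms, one nitrogen and four carbons. Walk round it and you pass N1, C2, C4, C8 and C7, and then you are back at N1. Every group has stayed on its atom: the methyl group on N1, the acetyl group on C7, the methylselanyl group on C8. C2 and C4 are now neighbouring ring methylene groups, and the acetyl and methylselanyl groups stand on neighbouring ring carbons. The formal charges of the left side are gone, since the product is drawn neutral. C7 and C8 each keep one hydrogen, and both are drawn as stereocentres.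

The saddle point of this step has the endo shape, with the acetyl carbonyl group turned s-cis to the reacting N1-C7 double bond. Now you can ask the question of this case: where between the two partners and this ring does that saddle point stand, and how far have C7-C8 and C2-C4 come there?

At B3LYP-D3(BJ)/def2-SVP in the gas phase: electronic energies, counted from the complex of the two partners; a bond's progress is the share made of its change in Wiberg bond order between the path's two ends. This step's barrier is 5.1 kcal/mol and its reaction energy -39.6 kcal/mol. The saddle point in numbers: C7-C8 2.55 Å (bond order 0.22) and C2-C4 2.21 Å (bond order 0.37). On the mean the two forming bonds have come 28% of their way at the saddle point; the 258 steps of its class computed alike show a median of 27%, eight of ten between 20% and 30%: this step lies inside that span. Halved at the median of their reaction energies, -43.0 kcal/mol, these steps show a median of 26% at the saddle points of the more downhill half and of 27% in the other half: within a point of each other: in this class the two halves do not part; this step is of the less downhill half. Over 87 classes computed alike the classes' saddle points lie at a median of 27% in the most downhill third of the classes, by their median reaction energies (-107.9 kcal/mol to -31.5 kcal/mol), of 39% in the middle third and of 51% in the third at the uphill end (-9.5 kcal/mol to +39.7 kcal/mol); this step's class, at -43.0 kcal/mol, stands in the first third; for related steps textbooks know this direction, the more downhill the earlier the saddle point, as the Hammond postulate. Eight of ten or more of the steps of this step's class keep within 7 points of its median; allow for as much on a next step of the class. On the same geometries the more reliable ωB97M-V/def2-TZVP puts this step's reaction energy about 6 kcal/mol lower than B3LYP-D3(BJ)/def2-SVP does, which would make it about -46 kcal/mol. At ωB97M-V/def2-TZVP the median reaction energy for this step's class would be about -52 kcal/mol in place of -43.0 kcal/mol.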